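We begin with the bonds that have to be made and broken, and we write them on the labelled reaction: `CCC(=O)[C@@H:4]1[CH2:1][C:3](c2ccccc2)=[N:9]1>>CCC(=O)/[CH:4]=[N:9]\[C:3](c1ccccc1)=[CH2:1]`. Reading from left to right, C1-C4 breaks. That is the one bond the drawing loses, and the drawing makes no new link between atoms that were apart. In the drawing, C1-C3 rises to a double bond, N9-C4 rises to a double bond, and C3-N9 drops to a single bond.

Let us place the groups. On the left we have a four-membered ring holding one nitrogen and three carbons. C1 is the ring methylene carbon, bonded to C3 and C4. C3 carries the phenyl group and is double-bonded to N9. C4 carries a hydrogen and the ketone side chain with its ethyl group, and it is a stereocentre. On the right the ring is gone: an open chain runs from the methylene end C1 through C3 and N9 to C4, with the phenyl group still on C3 and the ketone still on C4.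

The step drawn here, read from left to right, is a four-electron ring opening of a 1-azetine.

Before any number goes up on the board, energies are given in electronic energy at B3LYP-D3(BJ)/def2-SVP in the gas phase, unless something else is named, and a barrier is counted from the minimum at the reactant end of the path. For the bonds, by bond order is meant the Wiberg bond order in the IAO basis.

What is open now lies on the path itself. Where does the transition state lie? The transition state lies at 46% of the stretch of the path in which the bonds change. At that point we watch C1-C4, the ring bond between the methylene carbon and the carbon bearing the ketone: at 46% of the stretch of the path in which the bonds change the electronic energy at B3LYP-D3(BJ)/def2-SVP in the gas phase is 33.1 kcal/mol above the minimum at the reactant end of the path, with C1-C4 at 2.15 Å (bond order 0.51).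

How high is the barrier? The calculation has a barrier in electronic energy above the minimum at the reactant end of the path at B3LYP-D3(BJ)/def2-SVP in the gas phase that comes to 33.1 kcal/mol. Beside it stands a barrier in electronic energy above the minimum at the reactant end of the path at ωB97M-V/def2-TZVP//B3LYP-D3(BJ)/def2-SVP in the gas phase that comes to 37.0 kcal/mol.

How far have the bond changes come at the transition state? Judged by how far the bond changes have come, the transition state is central. The path has a single stage. The transition state is s-cis: the oxygen of the carbonyl group on C4 stands on the same side of its bond to C4 as the forming double bond N9-C4.

Then we look at C1-C4 once again, past the transition state. At 97% of the stretch of the path in which the bonds change the electronic energy at B3LYP-D3(BJ)/def2-SVP in the gas phase is 12.1 kcal/mol above the minimum at the reactant end of the path, with C1-C4 at 2.66 Å (bond order 0.09). The point at 97% of that stretch is not the path's end: its energy stands 8.2 kcal/mol above the minimum at the product end of the path. The step has a reaction energy of 3.9 kcal/mol in electronic energy between the minima at the two ends of the path at B3LYP-D3(BJ)/def2-SVP in the gas phase.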